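Here is the reaction, and let us begin with what sits on its atoms: `CC(C)(C)[C:2]1=[CH:8][C@H:5](C)[C:6](=O)[O:9][CH2:7]1>>CC(C)(C)[C:2](/[CH:8]=[CH:5]\C)=[CH2:7].O=[C:6]=[O:9]`. What do you see on the left? You see a six-membered ring of five carbons and one oxygen, and going round it you meet C2, C8, C5, C6, O9 and C7. C2 carries the tert-butyl group and has a double bond to C8, which bears a single hydrogen. Next to C8 stands C5, a stereocentre with a methyl group and one hydrogen. C6 is the carbonyl carbon of the ester group, so its neighbours in the ring are C5 on one side and the ring oxygen O9 on the other. C7 is a methylene, and it links O9 back to C2.

Now look to the right. What has become of these atoms? C6 and O9 stand in carbon dioxide, along with the carbonyl oxygen. C7, C2, C8 and C5 stand in an open chain of four carbons with two double bonds, a diene, with the tert-butyl group still on C2 and the methyl group still on C5. C7 is now a methylene end.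

Which bonds must change for that? Take the ring bond by bond. C5-C6 breaks and C7-O9 breaks, and these are the two links that tie the ester group to the carbon skeleton. C5-C8 rises to a double bond, and so does C2-C7. O9-C6 rises to a double bond as well. C8-C2, the double bond of the ring, drops to a single bond. Each of the ring bonds changes, then. Does a hydrogen change its carbon? No: each hydrogen stays where it is drawn, and neither side bears a formal charge.

How high is the saddle point for all this? Energies are electronic, at B3LYP-D3(BJ)/def2-SVP; the barrier is counted from the minimum at the reactant end of the path; each number in a solvent rests on single points at the gas-phase geometries and is set against the gas phase; 0.5 kcal/mol or less counts as about the same. For the loss of carbon dioxide from the ring, the calculation gives a barrier of 45.8 kcal/mol in the gas phase. The conductor-like model lowers the barrier by 2.2 kcal/mol in acetonitrile and lowers it by 1.1 kcal/mol in toluene. SMD lowers the barrier by 1.5 kcal/mol in acetonitrile and lowers it by 0.5 kcal/mol in toluene: the second counts as about the same as in the gas phase. The two continuum models part most for acetonitrile: SMD gives a barrier 0.7 kcal/mol higher than the conductor-like model. The charges are IAO charges. The labelled atoms are C2, C8, C5, C6, O9 and C7, the ring atoms as drawn, and at them C5-C6 and C7-O9 break, C5-C8, C2-C7 and O9-C6 rise to double bonds, and C8-C2 drops to a single bond. At the transition state the labelled atoms bear about as much charge, signs aside, as at the reactant end of the path. Take 100 steps computed alike whose labelled atoms bear about as much charge, signs aside, at the transition state: acetonitrile in the conductor-like model lowers the barrier in 51 of them, leaves it about the same in 33 and raises it in 16; this step is among the 51 with the lower barrier; in SMD acetonitrile lowers this step's barrier.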